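Start with the groups on and next to the reacting atoms, and keep this drawing in front of you: `C[C:7](C)=[C:2]=O.CC(=O)N(C)[C:6]#[C:4]C(F)(F)F>>CC(=O)N(C)[C:6]1=[C:4](C(F)(F)F)[C:7](C)(C)[C:2]1=O`. The step drawn here, read from left to right, is a [2+2] cycloaddition of a ketene with an alkyne to a cyclobutenone.

What do you have on the left? Two separate molecules. The ketene is a chain of three atoms, C7, C2 and an oxygen, with a double bond on each side of C2. What sits on C7? Two methyl groups. The other molecule is the alkyne, and its triple bond joins C6 to C4. What sits at its two ends? C6 carries a nitrogen, and that nitrogen bears a methyl group and an acetyl group. C4 carries a trifluoromethyl group.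

Now the right side. There is one molecule, and it holds a four-membered ring. Which atoms make up that ring? C6, C4, C7 and C2, in that order. Which bonds are new? There are two. C7-C4 forms, joining the carbon with the two methyl groups to the alkyne end with the trifluoromethyl group. C2-C6 forms as well, joining the carbon with the oxygen to the alkyne end with the nitrogen. And which bonds are gone? As drawn, no bond breaks. C7-C2 drops to a single bond, and C6-C4, a triple bond on the left, stands as a double bond on the right. What ends up side by side in the ring? The nitrogen on C6 sits next to the ketone carbon C2, and the trifluoromethyl group on C4 sits next to C7 with its two methyl groups.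

One set of geometries, optimised at B3LYP-D3(BJ)/def2-SVP, serves both levels; each reaction energy is taken between the separate, relaxed molecules of the two sides; the comparison is of electronic energies in the gas phase. The reaction energy of this step is -53.8 kcal/mol at B3LYP-D3(BJ)/def2-SVP, -51.2 kcal/mol at ωB97M-V/def2-TZVP; the shift is +2.6 kcal/mol. Over 108 counted steps of this class, the median shift is +2.4 kcal/mol, with eight of ten between +0.3 kcal/mol and +3.7 kcal/mol; this step is among those counted and lies inside that span. For a further step of this class, add 2.4 kcal/mol to its reaction energy at B3LYP-D3(BJ)/def2-SVP to estimate the one at ωB97M-V/def2-TZVP, usually to within 2.1 kcal/mol (how far that span reaches from its median); such a margin covers the move from one level to the other and says nothing of the error left at the second; a margin of more than half the median (2.1 kcal/mol on 2.4 kcal/mol) leaves the sign of the shift settled in eight cases of ten and its size open between +0.3 kcal/mol and +3.7 kcal/mol: what carries over is which way, not how far. This step by the rule: -53.8 kcal/mol plus 2.4 kcal/mol comes to -51.4 kcal/mol; at ωB97M-V/def2-TZVP the calculation gives -51.2 kcal/mol; the two values lie 0.2 kcal/mol apart, inside the margin; without the median shift the two values lie 2.6 kcal/mol apart.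

How often such an estimate holds was counted on some computed cases of the class; for further cases it may hold less often.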